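`C[C@H:2]([NH:3]N)[CH2:1][O:9]N`

The ring of atoms in which the bonds change has four members at the saddle point, C1, O9, C2 and N3, in the step drawn as `C[C@H:2]([NH:3]N)[CH2:1][O:9]N>>C[C@@H:2]([O:9]N)[CH2:1][NH:3]N`. In this step, as in every member of its class, a carbon-nitrogen bond forms, a carbon-oxygen bond forms, a carbon-nitrogen bond breaks and a carbon-oxygen bond breaks; the members are steps that start from one molecule, all from two public data sets and recomputed here. For the class it counts which bonds change and which of them share an atom, nothing else in the molecule; no member has more than 9 non-hydrogen atoms. The reactant is a chain of three carbons. Its end carbon C1 is a methylene group bonded to O9, and O9 bears a terminal amino group, which makes an aminooxy substituent on C1. The neighbouring carbon C2 bears one hydrogen, the methyl group that ends the chain, and N3. N3 in turn bears one hydrogen and a terminal amino group, which makes a hydrazinyl substituent on C2. Each of the two carbons thus holds one heteroatom of the reacting pair. In the step, C1-O9 breaks and C2-N3 breaks, while C1-N3 forms and C2-O9 forms. The product is an isomer of the reactant, with C1-N3 and C2-O9 as its new bonds: the methylene carbon C1 now bears the hydrazinyl group through N3, and C2 now bears the aminooxy group through O9. B3LYP-D3(BJ)/def2-SVP, gas phase, for energies, geometries and harmonic frequencies alike; in this class one molecule passes through the saddle point, and both barriers count from the minimum at the reactant end of the path. Vibrations keep half a quantum each even at absolute zero: the zero-point energy; its change on the way to the saddle point goes into the barrier. A correction of -4.0 kcal/mol leads from this step's barrier of 84.0 kcal/mol in electronic energy to 80.0 kcal/mol with zero-point energy. The class is counted over 104 steps: their median correction is -4.0 kcal/mol, and four in five of them fall between -4.6 kcal/mol and -2.8 kcal/mol; the step told here lies inside that range. With 4.0 kcal/mol taken off, the electronic barrier met the barrier with zero-point energy within 1.2 kcal/mol in at least four of five counted steps; the same serves for a further step of the class. Checked on this step itself: 80.0 kcal/mol from the rule, 80.0 kcal/mol from the calculation, a distance of 0.0 kcal/mol, inside the margin.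

How often such an estimate holds was counted on some computed cases of the class; for further cases it may hold less often.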